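Reading the drawing from the atoms that react: `CC/[C:8]([CH:7]=[CH2:4])=[CH:3]/[CH:5]=[CH:6]\[C:10](C)=[CH2:2]>>CC[C:8]1=[CH:7]/[CH2:4][CH2:2]\[C:10](C)=[CH:6]/[CH:5]=[CH:3]\1`. C4 and C2 are both bare methylene ends. C2 sits on C10, which carries a methyl group. C4 sits on C7, which carries a hydrogen, and C8 beside it carries the ethyl group. The chain runs C4, C7, C8, C3, C5, C6, C10, C2, and C4-C2 forms, so the chain closes on itself. The product as drawn holds an eight-membered ring. C4-C7, C8-C3, C5-C6 and C10-C2 each drop to a single bond, and C7-C8, C3-C5 and C6-C10 each rise to a double bond.

As drawn, from left to right, this step is an 8 pi electrocyclic ring closure of an octatetraene. The barrier is counted from the lowest conformer of the tetraene; the reactant end of the computed path is a coiled form of the chain that lies above that conformer, so a height counted from that end is smaller and is not the barrier of the reaction.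

How high is the barrier of this step? And when I write "the barrier", which kind of energy do I mean, and counted from where? Each choice gives a number of its own, so I want them lined up in one place.

For the reference setting, the level is ωB97M-V/def2-TZVP//B3LYP-D3(BJ)/def2-SVP in the gas phase, the energies are given in electronic energy and a barrier is counted from the reactant at its lowest located minimum, unless something else is named. Bare electronic energy comes first, and the calculation finds a 15.1 kcal/mol barrier above the reactant at its lowest located minimum, in electronic energy at ωB97M-V/def2-TZVP//B3LYP-D3(BJ)/def2-SVP in the gas phase. With zero-point energy included, the step has a 14.7 kcal/mol barrier above the reactant at its lowest located minimum, in electronic energy with zero-point energy at ωB97M-V/def2-TZVP//B3LYP-D3(BJ)/def2-SVP in the gas phase. Next on the ladder stands a 14.1 kcal/mol barrier above the reactant at its lowest located minimum, in enthalpy at ωB97M-V/def2-TZVP//B3LYP-D3(BJ)/def2-SVP in the gas phase.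

The free energy of activation is the Gibbs energy of the saddle point minus that of the starting minimum, the quantity that enters the rate constant. The harmonic treatment gives a 15.9 kcal/mol barrier above the reactant at its lowest located minimum, in free energy (harmonic, 1 atm) at ωB97M-V/def2-TZVP//B3LYP-D3(BJ)/def2-SVP in the gas phase. Handling the low modes differently brings a 15.5 kcal/mol barrier above the reactant at its lowest located minimum, in free energy (low modes after Grimme, 1 atm) at ωB97M-V/def2-TZVP//B3LYP-D3(BJ)/def2-SVP in the gas phase. The standard state is the remaining switch. For the harmonic treatment it brings a 15.9 kcal/mol barrier above the reactant at its lowest located minimum, in free energy (harmonic, 1 M) at ωB97M-V/def2-TZVP//B3LYP-D3(BJ)/def2-SVP in the gas phase. For the Grimme treatment it brings a 15.5 kcal/mol barrier above the reactant at its lowest located minimum, in free energy (low modes after Grimme, 1 M) at ωB97M-V/def2-TZVP//B3LYP-D3(BJ)/def2-SVP in the gas phase.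

From where is all this counted? Every value so far starts at the lowest minimum of the reactant. The minimum at the end of the path is a second starting point, and from there the calculation has a 6.5 kcal/mol barrier above the minimum at the reactant end of the path, in electronic energy at ωB97M-V/def2-TZVP//B3LYP-D3(BJ)/def2-SVP in the gas phase.

Where does the step lead? The closure has a -23.8 kcal/mol reaction energy between the minima at the two ends of the path, in electronic energy at B3LYP-D3(BJ)/def2-SVP in the gas phase. It also has a -26.4 kcal/mol reaction energy between the minima at the two ends of the path, in electronic energy at ωB97M-V/def2-TZVP//B3LYP-D3(BJ)/def2-SVP in the gas phase.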